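In `C/[N:5]=[C:3](\C)[O:6][c:2]1ccc(C2CC2)cc1>>C[N:5]([C:3](C)=[O:6])[c:2]1ccc(C2CC2)cc1`, the bond to be made is C2-N5 and the bond to be broken is C2-O6. As drawn, from left to right, this step is a Chapman rearrangement. The reactant is an aryl imidate: C3 carries a methyl group, a double bond to N5 and a single bond to O6, N5 carries a second methyl group, and O6 links C3 to the ring carbon C2. C2 belongs to a benzene ring, and the ring position opposite C2 bears a cyclopropyl group. The atoms C2, O6, C3 and N5 form a chain in the reactant, and the new bond joins the two ends of that chain. The product is an amide in which N5 bears three carbon groups: the methyl group, the carbonyl carbon C3 and the ring carbon C2. O6-C3 rises to a double bond, and C3-N5 drops to a single bond. O6 is a carbonyl oxygen on the product side, bonded to C3 alone. At C2 the attached heteroatom is oxygen on the reactant side and nitrogen on the product side. Only the level of the energy changes: the geometries are those of B3LYP-D3(BJ)/def2-SVP; electronic energies in the gas phase are used throughout; a reaction energy is the difference between the reactant and the product, each at its lowest located minimum. This step's reaction energy is -19.1 kcal/mol at B3LYP-D3(BJ)/def2-SVP and -17.9 kcal/mol at ωB97M-V/def2-TZVP, a shift of +1.2 kcal/mol. Over 151 counted steps of this class, the median shift is +1.2 kcal/mol and eight of ten fall between 0.0 kcal/mol and +2.1 kcal/mol; this step, one of those counted, lies inside that span. As to a further step of the class, its reaction energy at B3LYP-D3(BJ)/def2-SVP plus 1.2 kcal/mol stands for the one at ωB97M-V/def2-TZVP, usually to within 1.2 kcal/mol, that span's farthest reach from its median; what the margin covers is the shift's spread among the counted steps, not the error of either level. On this step -19.1 kcal/mol plus 1.2 kcal/mol gives -17.9 kcal/mol, which is the value computed at ωB97M-V/def2-TZVP to the tenth.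

How often such an estimate holds was counted on some computed cases of the class; for further cases it may hold less often.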